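`C/[N+:6]([O-:9])=[CH:4]/c1cccc(Cl)c1.C/[CH:3]=[CH:1]\C=O`

The ring in which the bonds change has five atoms, C4, N6, O9, C3 and C1, in `C/[N+:6]([O-:9])=[CH:4]/c1cccc(Cl)c1.C/[CH:3]=[CH:1]\C=O>>C[N:6]1[O:9][C@H:3](C)[C@H:1](C=O)[C@H:4]1c1cccc(Cl)c1`. The step drawn here, read from left to right, is a 1,3-dipolar cycloaddition of a nitrone to an alkene.

Two bonds form: C4-C1 joins the nitrone carbon to the alkene carbon that bears the formyl group, and O9-C3 joins the nitrone oxygen to the alkene carbon that bears the methyl group. C4-N6 drops to a single bond, as does C1-C3. The transition state is endo, with the formyl group s-cis to the reacting C1-C3 double bond. The barrier of this saddle point can be quoted as several numbers. Which kind of energy stands behind each number, and from which zero is it counted?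

How high is the saddle point in bare electronic energy? The convention comes in here: here the level is ωB97M-V/def2-TZVP//B3LYP-D3(BJ)/def2-SVP in the gas phase, energies are told in electronic energy and a barrier is measured from the separated molecules, save where something else is named. Counted that way, the step has a barrier that comes to 8.9 kcal/mol above the separated molecules, in electronic energy at ωB97M-V/def2-TZVP//B3LYP-D3(BJ)/def2-SVP in the gas phase.

What does zero-point energy do to that number? Zero-point energy is the vibrational energy that a molecule keeps even in its lowest vibrational state. With this term the step has a barrier that comes to 10.4 kcal/mol above the separated molecules, in electronic energy with zero-point energy at ωB97M-V/def2-TZVP//B3LYP-D3(BJ)/def2-SVP in the gas phase. And with enthalpy? The enthalpy count brings a barrier that comes to 9.8 kcal/mol above the separated molecules, in enthalpy at ωB97M-V/def2-TZVP//B3LYP-D3(BJ)/def2-SVP in the gas phase.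

What does free energy give? The harmonic treatment gives a barrier that comes to 24.0 kcal/mol above the separated molecules, in free energy (harmonic, 1 atm) at ωB97M-V/def2-TZVP//B3LYP-D3(BJ)/def2-SVP in the gas phase. What of the low modes? The treatment after Grimme gives a barrier that comes to 24.7 kcal/mol above the separated molecules, in free energy (low modes after Grimme, 1 atm) at ωB97M-V/def2-TZVP//B3LYP-D3(BJ)/def2-SVP in the gas phase.

The standard state comes next. In the harmonic treatment, the molar standard state gives a barrier that comes to 22.1 kcal/mol above the separated molecules, in free energy (harmonic, 1 M) at ωB97M-V/def2-TZVP//B3LYP-D3(BJ)/def2-SVP in the gas phase. With the low modes after Grimme, the same standard state gives a barrier that comes to 22.8 kcal/mol above the separated molecules, in free energy (low modes after Grimme, 1 M) at ωB97M-V/def2-TZVP//B3LYP-D3(BJ)/def2-SVP in the gas phase. And the distance between electronic and free energy? The barrier, counted from the separated molecules, rises by 13.2 kcal/mol when free energy (harmonic, 1 M) takes the place of electronic energy at B3LYP-D3(BJ)/def2-SVP in the gas phase.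

From where is the barrier counted? Every count so far starts from the separated molecules. The two partners can also form a complex, and that complex is a second zero. From the complex the step has a barrier that comes to 17.1 kcal/mol above the complex of the two partners, in electronic energy at ωB97M-V/def2-TZVP//B3LYP-D3(BJ)/def2-SVP in the gas phase. The free-energy count from that same zero gives a barrier that comes to 20.3 kcal/mol above the complex of the two partners, in free energy (harmonic, 1 M) at ωB97M-V/def2-TZVP//B3LYP-D3(BJ)/def2-SVP in the gas phase.

How far apart do the two zeros lie? Counted from the complex of the two partners the barrier in electronic energy at B3LYP-D3(BJ)/def2-SVP in the gas phase is 10.9 kcal/mol higher than counted from the separated molecules. The depth of the complex is no sharp number here: in a double-zeta basis close partners borrow each other's basis functions, and that lowers both the complex and the transition state by a few kcal/mol against the separated molecules.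

Where does the step lead? The path ends in the five-membered ring of `C[C@H:3]1[O:9][N:6](C)[C@H:4](c2cccc(Cl)c2)[C@H:1]1C=O`, with C4-C1 and O9-C3 in place.

The step has a reaction energy of -20.1 kcal/mol between the minima at the two ends of the path, in electronic energy at ωB97M-V/def2-TZVP//B3LYP-D3(BJ)/def2-SVP in the gas phase.

The same path has a reaction energy of -9.3 kcal/mol between the minima at the two ends of the path, in electronic energy at B3LYP-D3(BJ)/def2-SVP in the gas phase.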